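Look first at what sits on the reacting atoms of `C/[N+:2]([CH2-:8])=[CH:1]/C`. C1 carries a methyl group and one hydrogen, C8 is a bare methylene end, and N2 between them carries a methyl group of its own. N2 bears the formal plus charge and C8 the formal minus charge. Now take the partner, `c1cc(C[C:7]#[CH:4])co1`. Its triple bond joins C4, which holds one hydrogen, to C7, which holds a methylene link to a furan ring.

What can happen when these two meet? Each end of the ylide must find one end of the alkyne, and you can pair them in two ways. One way is `C/[N+:2]([CH2-:8])=[CH:1]/C.c1cc(C[C:7]#[CH:4])co1>>C[N:2]1[CH2:8][C:7](Cc2ccoc2)=[CH:4][C@H:1]1C`, the substituted carbon at unsubstituted carbon path: C1 meets C4 and C8 meets C7. The other way is `C/[N+:2]([CH2-:8])=[CH:1]/C.c1cc(C[C:7]#[CH:4])co1>>C[N:2]1[CH2:8][CH:4]=[C:7](Cc2ccoc2)[C@@H:1]1C`, the substituted carbon at substituted carbon path: C1 meets C7 and C8 meets C4. Two bonds form on each path. C1-N2 drops to a single bond on both. The carbon-carbon bond of the alkyne is triple as drawn and double in the products. Each product holds a ring of five atoms: N2, C1, C4, C7 and C8. The furan ring is drawn the same on both sides.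

Which pairing would you bet on from the drawing alone? The forecaster reasoned that C1 meeting C4 would spread the substituents, with at most one on each forming bond. The other pairing was thought to force the methyl group and the furylmethyl group together. The forecaster reasoned further that the ylide would supply the high-lying occupied orbital and that the methyl group would make C1 the more nucleophilic end (probably a mistake, as that end is more likely the unsubstituted C8). The alkyne should accept into an empty orbital that would be larger at C4. The forecaster expected that the substituted carbon at unsubstituted carbon path would have the lower barrier.

Before any energy, fix the ground rules: the setting, unless another is named: electronic energy, ωB97M-V/def2-TZVP//B3LYP-D3(BJ)/def2-SVP, the gas phase, with a barrier measured from the separated molecules. Now the two barriers: the blind forecast that the substituted carbon at unsubstituted carbon path would have the lower barrier does not hold: the barrier in electronic energy above the separated molecules at ωB97M-V/def2-TZVP//B3LYP-D3(BJ)/def2-SVP in the gas phase on the substituted carbon at unsubstituted carbon path, 0.9 kcal/mol, and that on the substituted carbon at substituted carbon path, 0.5 kcal/mol, are about the same.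

What do the two saddle points look like? Bond orders will help you here, and the bond orders are of Wiberg's kind, in the IAO basis, at B3LYP-D3(BJ)/def2-SVP. Start with the pairing of C1 and C4, where the saddle point shows lengths of 2.49 Å for C1-C4 and 2.48 Å for C8-C7 at the transition state of the substituted carbon at unsubstituted carbon path. How much of each new bond exists at that point? C1-C4 stands at 20% of its change in bond order, and C8-C7 stands at 21% of its change in bond order. Does one of the pair run ahead of the other? At the transition state of the substituted carbon at unsubstituted carbon path, C8-C7 and C1-C4 are about equally far along.

Now turn to the pairing of C1 and C7, where the saddle point has lengths of 2.47 Å for C1-C7 and 2.49 Å for C8-C4 at the transition state of the substituted carbon at substituted carbon path. Ask the same question of these two bonds. C1-C7 stands at 20% of its change in bond order, and C8-C4 stands at 21% of its change in bond order. And the balance between them? At the transition state of the substituted carbon at substituted carbon path, C8-C4 and C1-C7 are about equally far along. Where do these points stand along the way from the separated molecules to the ring? Here, the transition state is early in both paths.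

How far apart do the two saddle points lie in energy? The barrier in electronic energy above the separated molecules at ωB97M-V/def2-TZVP//B3LYP-D3(BJ)/def2-SVP in the gas phase of the substituted carbon at substituted carbon path and that of the substituted carbon at unsubstituted carbon path lie 0.4 kcal/mol apart, which counts as about the same. What does that leave you to say about the fork? The substituted carbon at substituted carbon path and the substituted carbon at unsubstituted carbon path lie too close to name a winner. Do the two ring products differ at the end of the road? The reaction energy in electronic energy between the separate, relaxed molecules of the two sides at ωB97M-V/def2-TZVP//B3LYP-D3(BJ)/def2-SVP in the gas phase on the substituted carbon at unsubstituted carbon path, -86.5 kcal/mol, and that on the substituted carbon at substituted carbon path, -86.9 kcal/mol, are about the same. Take one last look at the two barriers: the barrier in electronic energy above the separated molecules at B3LYP-D3(BJ)/def2-SVP in the gas phase on the substituted carbon at unsubstituted carbon path, -1.9 kcal/mol, and that on the substituted carbon at substituted carbon path, -2.4 kcal/mol, are about the same.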